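`C1C[C@H:2]2[N:7]=[N:6][C@@H:9]1[CH:1]=[N:3]2>>C1C[CH:2]=[N:3][CH:1]=[CH:9]1.[N:6]#[N:7]`

`CCS[C@H]1C[C@H:9]2[CH:1]=[N:3][C@@H:2]1[N:7]=[N:6]2>>CCS[C@H]1C[CH:9]=[CH:1][N:3]=[CH:2]1.[N:6]#[N:7]`

The two reactions shown share their class: either one, taken from left to right as drawn, is a retro-Diels-Alder loss of dinitrogen from the bridged adduct of an azine and an alkene or allene.

The hydrogen member and the ethylthio member share one core. Each left-hand side holds a single bridged bicycle, with three bridges of two atoms each between two bridgehead carbons. Each right-hand side holds two molecules: a six-membered ring with one nitrogen in it, and dinitrogen.

The bridgeheads are C2 and C9. They are linked by the pair N6 and N7, by the pair C1 and N3, and by a saturated pair of carbons. The right-hand side has lost the bonds C9-N6 and N7-C2. N6-N7 rises to a triple bond. C9-C1 rises to a double bond. C2-N3 rises to a double bond. N3-C1 drops to a single bond.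

The one group that is changed stands on the saturated bridge. On the bridge carbon bonded to C2, the ethylthio member carries an ethylthio group, joined through sulfur, where the hydrogen member has a hydrogen. The group therefore stands next to C2, on a carbon whose own bonds are unchanged. Between that carbon and C9 lies one methylene. On the right-hand side the group stands on the same carbon, again bonded to C2.

Gas phase and electronic energy are common to the four reaction energies; which member has the lower, that is the more negative, reaction energy is said only for differences above 1.0 kcal/mol; the same structures, those optimised at B3LYP-D3(BJ)/def2-SVP, are used at both levels; both reaction energies are defined alike: the difference between the separate, relaxed molecules of the two sides, with the left-hand side subtracted.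

At B3LYP-D3(BJ)/def2-SVP the reaction energy of the hydrogen member is -30.2 kcal/mol and that of the ethylthio member -32.9 kcal/mol; the ethylthio member's reaction energy is the lower of the two, by 2.7 kcal/mol.

The reaction energies at B3LYP-D3(BJ)/def2-TZVP are -35.5 kcal/mol (the hydrogen member) and -38.8 kcal/mol (the ethylthio member); the ethylthio member's reaction energy is the lower of the two, by 3.3 kcal/mol.

The difference, the ethylthio member's reaction energy less the hydrogen member's, is what a formal exchange would cost or give: the ethylthio member's reaction forwards together with the hydrogen member's backwards.

Between B3LYP-D3(BJ)/def2-SVP and B3LYP-D3(BJ)/def2-TZVP the shifts in reaction energy are -5.3 kcal/mol for the hydrogen member, -5.9 kcal/mol for the ethylthio member; with its sign, the difference is -2.7 kcal/mol before and -3.3 kcal/mol after the change, 0.6 kcal/mol apart.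

The count for this class covers 416 pairs built from 385 reactions: this change of level shifts a reaction energy by 5.7 kcal/mol and the difference within a pair by 0.2 kcal/mol, median sizes; in eight pairs out of ten the difference changes by at most 0.5 kcal/mol; a lower member can be named at B3LYP-D3(BJ)/def2-SVP in 191 pairs: at B3LYP-D3(BJ)/def2-TZVP the same member is lower in 182, the other in none, and the call is too close in 9; this pair was itself counted for the class.

If a further pair from the class is to be judged, the difference at B3LYP-D3(BJ)/def2-SVP is kept as the estimate at B3LYP-D3(BJ)/def2-TZVP, with 0.5 kcal/mol either way covering eight cases out of ten; the lower member stays the lower in 182 of 191 pairs that can be ranked; one reaction energy alone shifts by 5.7 kcal/mol in the median, at least double the 0.2 kcal/mol of a difference; agreement between the two settings is counted; the accuracy of either level is a separate matter.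

For this pair the rule is off by 0.6 kcal/mol, a miss outside the 0.5 kcal/mol that covers eight pairs in ten; at B3LYP-D3(BJ)/def2-SVP as at B3LYP-D3(BJ)/def2-TZVP, the lower reaction energy belongs to the ethylthio member.

How often such an estimate holds was counted on some computed cases of the class; for further cases it may hold less often.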